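The frontier orbitals of two molecules open this case: partner A is `F[C:9]F`, which bears C9, and partner B is `[CH2:8]=[C:1](C(=O)OC)[Si](C)(C)C`, which bears C1 and C8. The calculation places the HOMO of partner A at -8.2 eV at B3LYP-D3(BJ)/def2-SVP and the LUMO of partner A at -2.4 eV at B3LYP-D3(BJ)/def2-SVP. Partner B has the HOMO of partner B at -7.5 eV at B3LYP-D3(BJ)/def2-SVP and the LUMO of partner B at -1.4 eV at B3LYP-D3(BJ)/def2-SVP. Which occupied orbital stands closer to the empty orbital of the other molecule? The gap from the HOMO of partner B to the LUMO of partner A at B3LYP-D3(BJ)/def2-SVP, 5.2 eV, is smaller than the gap from the HOMO of partner A to the LUMO of partner B at B3LYP-D3(BJ)/def2-SVP, 6.8 eV.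

The step itself is drawn as `F[C:9]F.COC(=O)[C:1]([Si](C)(C)C)=[CH2:8]>>COC(=O)[C@@:1]1([Si](C)(C)C)[C:9](F)(F)[CH2:8]1`. The step drawn here, read from left to right, is an addition of a singlet carbene to an alkene (cyclopropanation). C9 bears two fluorine atoms. C1 bears the trimethylsilyl group and the methyl ester group, and C8 is a methylene end. Two bonds form, C9-C8 and C9-C1, and C8-C1 drops to a single bond. The product holds a three-membered ring.

By bond order is meant the Wiberg bond order in the IAO basis, by charge the IAO charge, at B3LYP-D3(BJ)/def2-SVP. Two questions stay open from the drawing: how far each new bond has come at the saddle point, and whether the path passes through any intermediate stage on its way to the ring. The optimised structure of the saddle point has 2.02 Å for C9-C8 and 2.62 Å for C9-C1 at the transition state. In bond order, the same structure shows a C9-C8 bond order of 0.42 and a C9-C1 bond order of 0.29, with a C8-C1 bond order of 1.49. C9-C8 has covered 41% of the way to its product bond order, and C9-C1 has covered 30% of the way to its product bond order. The two forming bonds have made 35% of their change in bond order on average. This is an early transition state, and the path runs in one stage.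

Does charge shift at C9 on the way to this point? The calculation has C9 with a charge of 0.35 e at the reactant end of the path, then C9 with a charge of 0.36 e at the transition state.

What remains is the height of the climb and the place where the step ends. The level is ωB97M-V/def2-TZVP//B3LYP-D3(BJ)/def2-SVP in the gas phase, the energies are given in electronic energy and a barrier is counted from the complex of the two partners, unless something else is named. The climb comes out as a 10.4 kcal/mol barrier in electronic energy above the complex of the two partners at ωB97M-V/def2-TZVP//B3LYP-D3(BJ)/def2-SVP in the gas phase. The step closes with a -48.8 kcal/mol reaction energy in electronic energy between the minima at the two ends of the path at ωB97M-V/def2-TZVP//B3LYP-D3(BJ)/def2-SVP in the gas phase.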